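`CC(=O)N(C)c1ccc[c:7]([N+:4]#[C-:8])c1`

How does the carbon of this isocyanide end up on the ring, and what does the change cost in energy?

Start with the bonds that have to change. There are two: C7-N4 breaks and C7-C8 forms. Put the reaction in front of you with its labels, `CC(=O)N(C)c1ccc[c:7]([N+:4]#[C-:8])c1>>CC(=O)N(C)c1ccc[c:7]([C:8]#[N:4])c1`, and read it from left to right. The step drawn here, read from left to right, is a rearrangement of an isocyanide to a nitrile.

Now take the left side slowly. The molecule is built on a benzene ring. One ring carbon, C7, carries N4, and N4 is joined by a triple bond to C8, the terminal atom of that group. N4 bears a formal positive charge and C8 a formal negative one. A single ring carbon stands between C7 and the ring carbon that bears the amide nitrogen, and that nitrogen carries a methyl group and an acetyl group.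

Then take the right side. The ring and the amide group are drawn just as they were. C7 now carries C8, C8 is joined by a triple bond to N4, and N4 is the terminal atom. The formal charges are gone. N4 and C8 stay joined to each other on both sides of the arrow, and the unit they make is attached to C7 through its other end.

The drawing tells you which atoms take part, but it leaves the rest open. How high is the climb? Where on the path does the transition state stand? Do C7-C8 and C7-N4 change together, or one after the other? How many stages does the path have? And what energy separates its two ends?

To answer these, we walk along the path from the reactant end to the product end, and the walk needs its terms. Energies are given in electronic energy at B3LYP-D3(BJ)/def2-SVP in the gas phase, unless something else is named, and a barrier is counted from the minimum at the reactant end of the path. Also, bond orders are Wiberg bond orders in the IAO basis and charges are IAO charges.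

Fix your eye on C7 and its two distances, one to C8 and one to N4. 1% into the stretch of the path in which the bonds change, the electronic energy at B3LYP-D3(BJ)/def2-SVP in the gas phase stands at 18.6 kcal/mol above the minimum at the reactant end of the path; C7-C8 is 2.29 Å long (bond order 0.05), C7-N4 is 1.42 Å long (0.97).

Now move on along the path to the saddle point between the two ends. Where does it stand? The transition state lies at 64% of the stretch of the path in which the bonds change, and judged by how far the bond changes have come, the transition state is late. How high is it? The calculation finds a barrier in electronic energy above the minimum at the reactant end of the path at B3LYP-D3(BJ)/def2-SVP in the gas phase that comes to 42.0 kcal/mol. Beside it stands a barrier in electronic energy above the minimum at the reactant end of the path at ωB97M-V/def2-TZVP//B3LYP-D3(BJ)/def2-SVP in the gas phase that comes to 37.1 kcal/mol.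

Next, take the two bonds one at a time and ask where each reaches its midpoint. C7-C8 is half changed at 54% of the stretch of the path in which the bonds change, and C7-N4 is half changed at 57% of that stretch. And the number of stages? The path has a single stage.

Now look at the same two distances on the other side of the transition state. 98% into the stretch of the path in which the bonds change, the electronic energy at B3LYP-D3(BJ)/def2-SVP in the gas phase stands at 21.7 kcal/mol above the minimum at the reactant end of the path; C7-C8 is 1.49 Å long (bond order 0.99), C7-N4 is 2.21 Å long (0.05).

Note that the point at 98% of that stretch is not the path's end: its energy stands 41.1 kcal/mol above the minimum at the product end of the path. The step as a whole has a reaction energy of -19.4 kcal/mol in electronic energy between the minima at the two ends of the path at B3LYP-D3(BJ)/def2-SVP in the gas phase.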